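Bonds to sort out in `Br[C:6]#[N+:7][O-:8].N#CC/[N:3]=[CH:5]/c1ccccc1>>N#CC[N:3]1[C:6](Br)=[N:7][O:8][C@H:5]1c1ccccc1`: C6-N3, O8-C5, C6-N7 and N3-C5. As drawn, from left to right, this step is a 1,3-dipolar cycloaddition of a nitrile oxide to an imine.

The nitrile oxide is `[O-:8][N+:7]#[C:6]Br`: a bromine on C6, a triple bond from C6 to N7, then O8 on N7, with a formal plus charge on N7 and a formal minus charge on O8. The imine is `N#CC/[N:3]=[CH:5]/c1ccccc1`. Its double bond joins N3 and C5, drawn with the phenyl ring and the cyanomethyl group trans across it. C5 carries that phenyl ring and one hydrogen; N3 carries the cyanomethyl group, a methylene linked to a cyano group.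

Two bonds form: C6-N3 joins the carbon of the nitrile oxide to the imine nitrogen, and O8-C5 joins its oxygen to the imine carbon. N3-C5 drops to a single bond. C6-N7, a triple bond in the reactant, is a double bond in the product. No atom leaves, and the cyano group and the phenyl ring take part in no bond change. At the saddle point the reacting atoms form a ring of five atoms.

The product is `N#CC[N:3]1[C:6](Br)=[N:7][O:8][C@H:5]1c1ccccc1`. New in it is a five-membered ring of N3, C6, N7, O8 and C5, with no formal charges. C6 bears the bromine, N3 and the double bond to N7. N3 has three single bonds, to C6, C5 and the methylene. C5 is a stereocentre bearing O8, N3, the phenyl ring and hydrogen.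

Both barriers are electronic energies in the gas phase, counted from the separated molecules, on geometries from B3LYP-D3(BJ)/def2-SVP. The barrier of this step: 5.3 kcal/mol at B3LYP-D3(BJ)/def2-SVP; 10.7 kcal/mol at ωB97M-V/def2-TZVP; the move, +5.4 kcal/mol. For that change the class's median is +4.3 kcal/mol over 50 steps computed alike; eight of ten lie between +3.3 kcal/mol and +5.4 kcal/mol; this step lies at the upper edge of that span. In eight of ten or more of these steps the class's median, added to the barrier at B3LYP-D3(BJ)/def2-SVP, gave the barrier at ωB97M-V/def2-TZVP to within 1.1 kcal/mol: on a next step of the class computed alike allow for that much. This step's own sum, 9.6 kcal/mol, misses its barrier at ωB97M-V/def2-TZVP by 1.1 kcal/mol: within the allowance; without the median added the miss is 5.4 kcal/mol; this step is one of the 50 steps counted.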